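The bonds that have to be broken in `COc1ccccc1[C:6]1=[CH:1][C@H:4](C)[N:3]=[N:2][CH2:5]1>>COc1ccccc1[C:6](/[CH:1]=[CH:4]\C)=[CH2:5].[N:3]#[N:2]` are C4-N3 and C5-N2, and the bonds that have to be made come from bonds already present: C4-C1, C6-C5 and N2-N3 each gain bond order, whereas C1-C6 gives some up. The step drawn here, read from left to right, is a retro-Diels-Alder loss of dinitrogen from a 3,6-dihydropyridazine to a diene.

The reactant is a six-membered ring of four carbons and two nitrogens, read round as C6, C1, C4, N3, N2, C5. Two double bonds stand in this ring, C1-C6 and N2-N3. Neither nitrogen carries a hydrogen or a substituent: N3 is singly bonded to C4, and N2 is singly bonded to C5. C4 is the stereocentre of the ring and carries one hydrogen and a methyl group. C5 is a methylene carbon, and C1 carries one hydrogen. C6 carries the aryl group, a phenyl ring with a methoxy group ortho to the point of attachment; this group lies outside the reacting atoms and is drawn unchanged on both sides of the arrow.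

With C4-N3 and C5-N2 broken, the six-membered ring is open and the two nitrogen atoms leave as dinitrogen, in which N2-N3 is a triple bond. The organic product is an open-chain diene: C4-C1 rises to a double bond, C6-C5 rises to a double bond, and C1-C6 drops to a single bond. C5 is now a terminal methylene end, and C4 is no longer a stereocentre; its methyl group is drawn cis to C6 across C4-C1.

Both barriers are electronic energies in the gas phase, counted from the reactant at its lowest located minimum, on geometries from B3LYP-D3(BJ)/def2-SVP. Between B3LYP/def2-SVP and B3LYP-D3(BJ)/def2-SVP this step's barrier moves by -0.6 kcal/mol: from 16.8 kcal/mol to 16.2 kcal/mol. Of its class 326 steps are computed alike: for them that move has a median of -0.2 kcal/mol, and eight of ten lie between -0.8 kcal/mol and +0.4 kcal/mol: this step lies inside that span. Between B3LYP/def2-SVP and B3LYP-D3(BJ)/def2-SVP the class's median move is small, -0.2 kcal/mol: on a next step of this class computed alike it is the allowance that counts: 0.6 kcal/mol around the barrier at B3LYP/def2-SVP with the median added, as in eight of ten or more of these steps. For this step the sum is 16.6 kcal/mol and the barrier at B3LYP-D3(BJ)/def2-SVP 16.2 kcal/mol: 0.4 kcal/mol apart, within the allowance.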